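Which bonds have to be made and broken, and between which atoms, when you read this step from left to right: `N#Cc1cccc([C:9]#[N+:1][CH-:5][C:4](C#N)=[CH2:6])c1>>N#Cc1cccc([C:9]2=[N:1][CH:5]=[C:4](C#N)[CH2:6]2)c1`? The step drawn here, read from left to right, is a 1,5-electrocyclisation of a C-vinyl nitrile ylide. Take the left side. What do you have there? An open chain, the nitrile ylide, with C9 triply bonded to N1, a formal plus charge on N1 and a formal minus charge on C5. C9 carries a phenyl ring, and that ring has a cyano group in the meta position. At the other end of the chain you find C6, a methylene end, double-bonded to C4, and C4 carries a cyano group of its own. Now the bonds. One bond has to be made: C9-C6, a new bond between the carbon of the triple bond and the methylene end. And what has to be broken? You lose no connection outright; the other changes you can read off the drawing are changes of bond type. C4-C6 drops to a single bond. C5-C4 rises to a double bond. C9-N1, triple on the left, is drawn double on the right. What do you hold on the right, then? One neutral molecule: both formal charges are gone, and its new ring has five members, one of them nitrogen. Each reaction energy is the difference between the reactant and the product, each at its lowest located minimum: what the product side has, less what the reactant side has; the geometries, the harmonic frequencies and the energies all come from one level, B3LYP-D3(BJ)/def2-SVP in the gas phase; throughout this class one molecule becomes another. In electronic energy the reaction energy is -45.5 kcal/mol, with zero-point energy -43.3 kcal/mol: this step's correction comes to +2.2 kcal/mol. With the count of molecules unchanged no vibration is won from free motion or lost to it; each vibration holds zero-point energy even at absolute zero, and the correction comes from how stiff the vibrations are on either side. For the 17,607 computed steps of whatever class in which one molecule becomes another, the largest with 26 non-hydrogen atoms, the correction has a median of 0.0 kcal/mol, and four in five lie between -0.9 kcal/mol and +1.9 kcal/mol; without a class to go by, the rule by the count of molecules gives the estimate: the electronic reaction energy itself, with a margin of 1.9 kcal/mol. In this class by itself 145 steps are counted: a median correction of +2.0 kcal/mol, with four in five from +1.7 kcal/mol to +2.4 kcal/mol; this step's own correction lies inside that range. On a further step of the class the estimate of the reaction energy with zero-point energy is its electronic reaction energy plus 2.0 kcal/mol, with a margin of 0.4 kcal/mol, that range's farthest reach from its median, which covers at least four in five of the counted steps; both margins are on the correction between the two kinds of energy, neither on the level's own error. Here the rule by the count of molecules leaves -45.5 kcal/mol as it stands, and the calculation gives -43.3 kcal/mol: a gap of 2.2 kcal/mol, outside that rule's margin of 1.9 kcal/mol. The class's rule on this step: -45.5 kcal/mol plus 2.0 kcal/mol gives -43.5 kcal/mol, which lies 0.2 kcal/mol from the computed -43.3 kcal/mol, inside the class's margin of 0.4 kcal/mol; the nearer estimate is the class's. B3LYP-D3(BJ)/def2-SVP puts this step's electronic reaction energy too high: on the same geometries ωB97M-V/def2-TZVP gives -54.1 kcal/mol.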